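Here is the step on the board: `C1C[N+:3]([O-:6])=[CH:4]C1.c1ccc(C[C:5]#[CH:7])nc1>>c1ccc(C[C:5]2=[CH:7][C@@H:4]3CCC[N:3]3[O:6]2)nc1`. The forecaster thought straight away of the three-atom dipole on N3, C4 and O6 adding across the triple bond. The step drawn here, read from left to right, is a 1,3-dipolar cycloaddition of a nitrone to an alkyne. Partner A is `[O-:6][N+:3]1=[CH:4]CCC1`, which bears N3, C4 and O6, and partner B is `[CH:7]#[C:5]Cc1ccccn1`, which bears C5 and C7.

Let us read the drawing before we touch any number. C4 bonds to C7 and O6 bonds to C5, so two bonds form, C4-C7 and O6-C5. The product keeps a double bond between C5 and C7, the C4-N3 double bond drops to a single bond, and the methylene carrying the pyridine ring stays on C5. The new five-membered ring holds N3, C4, C7, C5 and O6, and it shares N3 and C4 with the ring that the nitrone brought along.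

Now we follow the forecaster toward a barrier. The forecaster judged the substituents to be electronically mild. The forecaster reasoned that the methylene would insulate the pyridine ring from the triple bond. The forecaster reasoned that the nitrone ring would leave the dipole with ordinary reactivity. The forecaster argued that the alkyne must bend out of linearity, so it expected a somewhat reluctant partner. The forecaster expected a barrier in the middle of the usual range. On the lengths the forecaster mistook C4 for the more nucleophilic end of the dipole, which in a nitrone is the oxygen, and reasoned that C7 should be the more open, electrophilic site. The forecaster concluded that the carbon-carbon bond would be the shorter of the two forming bonds. The forecaster reasoned that the closure should be strongly exothermic, so the transition state would come early with both forming bonds still long.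

Now we open the calculation. Which structure stands between the two sides? We have a saddle point with a single imaginary frequency of 437i cm-1. Its carbon-carbon contact comes first on our board, with C4-C7 measuring 2.15 Å at the transition state. The forecast of 2.20 Å for C4-C7 is 0.05 Å longer than the calculated value and counts as a hit. On the oxygen side we find O6-C5 measuring 2.17 Å. The forecast of 2.32 Å for O6-C5 is 0.15 Å longer than the calculated value and counts as a hit. For scale, the path ends with C4-C7 measuring 1.50 Å at the product end of the path and O6-C5 measuring 1.37 Å. Then we look at the motion across the saddle: of the stretching of the two forming bonds in the imaginary mode, C4-C7 makes up 59%.

How far have the bonds come? We need a convention here: charges are IAO charges and bond orders are Wiberg bond orders in the IAO basis, at B3LYP-D3(BJ)/def2-SVP. The optimised saddle point has a C4-C7 bond order of 0.36 at the transition state and an O6-C5 bond order of 0.28. The dipole and the triple bond answer with a C4-N3 bond order of 1.35, a C7-C5 bond order of 2.49 and an O6-N3 bond order of 1.23. Across the forming pair, the two forming bonds have made 32% of their change in bond order on average. Now the place of the saddle point on the path: the blind forecast that the transition state would be early holds: the saddle point is early. Along the path the bonds change in one stage, with a synchronicity of 0.86 at the transition state.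

Let us write the charges beside the bonds. Between the partners, we note that partner A has given up 0.03 e of charge at the transition state and partner B has taken up 0.03 e of charge at the transition state. At the nitrone carbon we set a charge of -0.09 e on C4 at the reactant end of the path beside a charge of -0.03 e on C4 at the transition state. At the oxygen we set a charge of -0.52 e on O6 at the reactant end of the path beside a charge of -0.45 e on O6 at the transition state.

That leaves the energies. Energies are given in electronic energy at M06-2X/def2-TZVP//B3LYP-D3(BJ)/def2-SVP in the gas phase and a barrier is counted from the separated molecules, unless something else is named. For the whole step, the calculation reaches a reaction energy of -48.0 kcal/mol at M06-2X/def2-TZVP//B3LYP-D3(BJ)/def2-SVP in the gas phase, in electronic energy, between the separate, relaxed molecules of the two sides. Then we split the saddle point into its two partners, and the 13.7 kcal/mol of electronic energy to distort partner A, the 11.9 kcal/mol of electronic energy to distort partner B and the electronic interaction energy of -19.1 kcal/mol between them add up to the barrier of 6.5 kcal/mol in electronic energy above the separated molecules at B3LYP-D3(BJ)/def2-SVP in the gas phase. The climb we finally ask about is a 13.8 kcal/mol barrier at M06-2X/def2-TZVP//B3LYP-D3(BJ)/def2-SVP in the gas phase, in electronic energy, above the separated molecules. The blind forecast of 17.0 kcal/mol for the barrier in electronic energy above the separated molecules at M06-2X/def2-TZVP//B3LYP-D3(BJ)/def2-SVP in the gas phase lies 3.2 kcal/mol over the calculated value.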